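The reaction drawn as `COC[C@@H:3](C)[c:6]1[n:7][o:9][c:1](=O)[o:8]1>>COC[C@@H:3](C)[N:7]=[C:6]=[O:8].O=[C:1]=[O:9]` starts at a saturated carbon, C3, which carries one hydrogen, a methyl group and a methoxymethyl group, and whose fourth bond goes to the ring carbon C6. The methoxy oxygen stands one carbon away from C3. The ring of the reactant has five members: two carbons, two oxygens and one nitrogen. Going round it, C6 is joined to N7 and O8, N7 to O9, and O9 and O8 each to C1, which also bears a carbonyl oxygen outside the ring. Three bonds break and one forms in this step. The C1-O8 and N7-O9 bonds break, and C1 leaves with O9 and its carbonyl oxygen as carbon dioxide, in which O9-C1 rises to a double bond. The C3-C6 bond breaks and the new C3-N7 bond forms, which passes the side chain from C6 to N7. What remains is an isocyanate, in which N7 bears C3 and a double bond to C6, while C6-O8 rises to a double bond. Of this reaction's class 49 reactions are computed by us and summarised on a card (the numbers of one class's reactions, counted together); each is, as drawn, a loss of carbon dioxide from a dioxazolone to an isocyanate (the Lossen type); they all start from 3-methyl-1,4,2-dioxazol-5-one, or a 1,4,2-dioxazol-5-one whose position 3 is bound to a saturated CH group or a saturated carbon without hydrogen. At ωB97M-V/def2-TZVP//B3LYP-D3(BJ)/def2-SVP in the gas phase, all energies are electronic; a barrier counts from the minimum at the reactant end of the path. On the card the middle eight tenths of the barriers run from 40.3 kcal/mol to 44.0 kcal/mol, around a median of 41.8 kcal/mol. For a member left out, the estimate by the others' median lies 1.5 kcal/mol from its calculated barrier on the mean; it comes within two kcal/mol for 80% of the members. The estimate for this reaction is 41.8 kcal/mol: the median of the members beside it. This reaction's calculated barrier is 40.9 kcal/mol. This barrier lies inside the span in which eight of ten of the card's barriers lie. The estimate is 0.9 kcal/mol too high; this miss is smaller than the card's mean error, 1.5 kcal/mol. At the saddle point, eight of ten of the card's reactions show C3-N7 at 2.22 Å to 2.30 Å; estimate 2.25 Å, calculation 2.23 Å; eight of ten of the card's reactions show C3-C6 at 1.57 Å to 1.63 Å; estimate 1.59 Å, calculation 1.57 Å; eight of ten of the card's reactions show N7-O9 at 1.91 Å to 1.96 Å; estimate 1.94 Å, calculation 1.94 Å; eight of ten of the card's reactions show C1-O8 at 2.13 Å to 2.20 Å; estimate 2.17 Å, calculation 2.15 Å.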